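Here are the bonds you have to make and break, read straight from `COC(=O)C[N+:2](=[CH2:7])[O-:6].NC(=O)[CH:9]=[CH2:1]>>COC(=O)C[N:2]1[CH2:7][CH2:1][C@H:9](C(N)=O)[O:6]1`: C7-C1 forms, O6-C9 forms, C7-N2 drops to a single bond, and C1-C9 drops to a single bond. The step drawn here, read from left to right, is a 1,3-dipolar cycloaddition of a nitrone to an alkene. Which atoms stay joined from left to right? All of them: each bond drawn in the reactants is still there in the product, and N2-O6 is a single bond on both sides of the arrow.

Now take the partners one at a time. What is `[CH2:7]=[N+:2]([O-:6])CC(=O)OC`? It is the nitrone. C7 is a methylene end with two hydrogens, double-bonded to N2. N2 carries the formal positive charge and one further substituent, a methylene linked to a methyl ester group. O6 carries the formal negative charge and is bonded to N2 alone.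

And `[CH2:1]=[CH:9]C(N)=O`? That is the alkene. C1 is its methylene end, with two hydrogens. C9 bears one hydrogen and a primary amide group, attached through the carbonyl carbon.

Which end meets which? C7 pairs with C1, the two methylene ends, and O6 pairs with C9, the carbon that bears the amide group. The transition state in the calculation is endo, with the amide carbonyl group s-cis to the C1-C9 double bond, and there the reacting atoms form a ring of five atoms.

What is new in `COC(=O)C[N:2]1[CH2:7][CH2:1][C@H:9](C(N)=O)[O:6]1`? It has a saturated five-membered ring, closed by the two new bonds, and the formal charges are gone. C9 now bears O6 and is a stereocentre, drawn as a single configuration.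

Geometries from B3LYP-D3(BJ)/def2-SVP; on them electronic energies in the gas phase, barriers from the complex of the two partners. The two molecules first bind to a complex that lies 13.2 kcal/mol below them at B3LYP-D3(BJ)/def2-SVP; the saddle point lies above that complex and 3.6 kcal/mol below the separated molecules: hence the barriers here count from the complex. The depth of the complex is no sharp number here: in a double-zeta basis close partners borrow each other's basis functions, and that lowers both the complex and the transition state by a few kcal/mol against the separated molecules. 9.6 kcal/mol at B3LYP-D3(BJ)/def2-SVP, 12.2 kcal/mol at B3LYP-D3(BJ)/def2-TZVP: this step's barrier moves by +2.6 kcal/mol between the two. Eight of ten of the 386 steps of its class computed alike show a move between +1.7 kcal/mol and +3.1 kcal/mol, with a median of +2.5 kcal/mol: this step lies inside that span. A next step of this class computed alike: its barrier at B3LYP-D3(BJ)/def2-SVP plus the class's median, give or take 0.8 kcal/mol, is what to expect at B3LYP-D3(BJ)/def2-TZVP: it held in eight of ten or more of these steps. For this step the sum is 12.1 kcal/mol and the barrier at B3LYP-D3(BJ)/def2-TZVP 12.2 kcal/mol: 0.1 kcal/mol apart, within the allowance; without the median added the miss is 2.6 kcal/mol; this step is one of the 386 steps counted.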